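The bonds to make and break are read off `C[SiH:2](C)[C:9](c1cccc([N+](=O)[O-])c1)=[O:4]>>C[SiH:2](C)[O:4][C:9]c1cccc([N+](=O)[O-])c1`. Si2-O4 forms. Si2-C9 breaks. As drawn, from left to right, this step is a 1,2-shift of silicon from carbon to oxygen in an acylsilane. Left side: `C[SiH:2](C)[C:9](=[O:4])c1cccc([N+](=O)[O-])c1`, one neutral molecule. Its Si2 is a silicon atom with one hydrogen and two methyl groups, and its fourth bond runs to C9, the carbonyl carbon. C9 is double-bonded to O4 and also carries an aryl ring, a benzene ring with a nitro group meta to C9. The nitro group is drawn with a positive nitrogen and a negative oxygen, so the molecule has zero net charge. Right side: `C[SiH:2](C)[O:4][C:9]c1cccc([N+](=O)[O-])c1`, an isomer of the reactant, again one neutral molecule. The silicon now sits on O4, and Si2 and C9 stand two bonds apart, linked through O4. C9-O4 drops to a single bond. C9 is drawn with just two bonds, one to O4 and one to the ring, and it bears no hydrogen: a neutral carbene carbon with a siloxy group on it. Counting the double bond as two, C9 holds four bonds on the left and two on the right. Each reaction energy is the difference between the reactant and the product, each at its lowest located minimum: what the product side has, less what the reactant side has; everything here is at B3LYP-D3(BJ)/def2-SVP in the gas phase, the geometries and harmonic frequencies too; throughout this class one molecule becomes another; free energies are for ideal gases at 298.15 K, each species at 1 atm. This step's reaction energy is 30.9 kcal/mol in electronic energy and 30.0 kcal/mol in free energy: a correction of -0.9 kcal/mol. By itself the entropy term is -0.3 kcal/mol: no molecule is gained or lost, so little free motion is traded for vibration or back; beside the entropy term stands -0.6 kcal/mol of zero-point energy and thermal enthalpy. Leaving the class aside and counting all 14,077 computed steps in which one molecule becomes another, none larger than 26 non-hydrogen atoms, around a median of 0.0 kcal/mol, four in five of the corrections lie from -1.7 kcal/mol to +2.8 kcal/mol; where no class is known, nothing is added to the electronic reaction energy; keep a margin of 2.8 kcal/mol. Set apart as this class, 105 counted steps show a median correction of -0.8 kcal/mol, with -1.5 kcal/mol to -0.1 kcal/mol for four in five; this step lies inside that range. With the class known, take 0.8 kcal/mol off a further step's electronic reaction energy to get the one in free energy, with a margin of 0.7 kcal/mol, that range's farthest reach from its median; both margins are on the correction between the two kinds of energy, neither on the level's own error. This step by the coarser rule: 30.9 kcal/mol unchanged, against 30.0 kcal/mol from the calculation, a gap of 0.9 kcal/mol, inside that rule's margin of 2.8 kcal/mol. By the class's median, 30.9 kcal/mol less 0.8 kcal/mol, the estimate for this step is 30.1 kcal/mol: a gap of 0.1 kcal/mol to the computed 30.0 kcal/mol, inside the class's margin of 0.7 kcal/mol; here the class's rule comes nearer.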